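In `CO[C:4](=[O:7])[CH-:3][N+:5]#[C:2]c1ccc(F)cc1>>CO[c:4]1[o:7][c:2](-c2ccc(F)cc2)[n:5][cH:3]1`, C2 carries the fluorophenyl ring and stands triply bonded to N5, which bears the formal positive charge. Next to N5 lies C3, with one hydrogen and the formal negative charge. C3 is bonded to C4, the carbon of a methyl ester: C4 holds the methoxy group and the carbonyl oxygen O7. The reacting atoms thus form an open chain, C2, N5, C3, C4, O7, with the aryl group at one end and the carbonyl oxygen at the other.

The product drawn on the right holds a five-membered ring that bears the methoxy group and the fluorophenyl ring, and both formal charges are gone. C2-O7 forms. C2-N5 drops to a double bond, C4-O7 drops to a single bond, and C3-C4 rises to a double bond. The step drawn here, read from left to right, is a ring closure of a C-acyl nitrile ylide to an oxazole.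

How high is the pass that this closure must cross? A number for that needs a kind of energy, a level, a medium and a zero. Here the level is ωB97M-V/def2-TZVP//B3LYP-D3(BJ)/def2-SVP in the gas phase, energies are told in electronic energy and a barrier is measured from the reactant at its lowest located minimum, save where something else is named. On those terms the closure has a barrier that comes to 7.2 kcal/mol in electronic energy above the reactant at its lowest located minimum at ωB97M-V/def2-TZVP//B3LYP-D3(BJ)/def2-SVP in the gas phase.

From where does that count start? This step starts from one molecule, so the count has no partners to separate. The reactant end of the path is a minimum of its own, and the same saddle point can be counted from it. That count arrives at a barrier that comes to 7.1 kcal/mol in electronic energy above the minimum at the reactant end of the path at ωB97M-V/def2-TZVP//B3LYP-D3(BJ)/def2-SVP in the gas phase.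

What becomes of the number when the geometries stay and the level of the energy changes? The barrier in electronic energy above the reactant at its lowest located minimum in the gas phase, always with the saddle point and the minima on both sides as optimised at B3LYP-D3(BJ)/def2-SVP, comes to 7.1 kcal/mol at B3LYP-D3(BJ)/def2-SVP, 8.7 kcal/mol at M06-2X/6-311+G(d,p), 7.8 kcal/mol at M06-2X/6-31G(d), 7.1 kcal/mol at PBE0-D3(BJ)/def2-TZVP and 7.2 kcal/mol at ωB97M-V/def2-TZVP.

How far does each of these lie from the level on which the geometries were optimised? In electronic energy in the gas phase, the change from B3LYP-D3(BJ)/def2-SVP to M06-2X/6-311+G(d,p)//B3LYP-D3(BJ)/def2-SVP raises the barrier, counted from the reactant at its lowest located minimum, by 1.6 kcal/mol. Next, in electronic energy in the gas phase, the change from B3LYP-D3(BJ)/def2-SVP to M06-2X/6-31G(d)//B3LYP-D3(BJ)/def2-SVP moves the barrier, counted from the reactant at its lowest located minimum, by 0.7 kcal/mol: the two values count as about the same. Beside these, in electronic energy in the gas phase, the change from B3LYP-D3(BJ)/def2-SVP to PBE0-D3(BJ)/def2-TZVP//B3LYP-D3(BJ)/def2-SVP moves the barrier, counted from the reactant at its lowest located minimum, by 0.0 kcal/mol: the two values count as about the same.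

Does a surrounding medium move the barrier? Four continuum models answer this, two for each of two solvents. Going from the gas phase to a conductor-like polarizable continuum model of acetonitrile at B3LYP-D3(BJ)/def2-SVP, in electronic energy, raises the barrier, counted from the reactant at its lowest located minimum, by 2.2 kcal/mol. Beside it, going from the gas phase to the SMD (solvation model based on density) continuum model of acetonitrile at B3LYP-D3(BJ)/def2-SVP, in electronic energy, raises the barrier, counted from the reactant at its lowest located minimum, by 2.4 kcal/mol. The other solvent comes next: going from the gas phase to a conductor-like polarizable continuum model of toluene at B3LYP-D3(BJ)/def2-SVP, in electronic energy, raises the barrier, counted from the reactant at its lowest located minimum, by 1.2 kcal/mol. Going from the gas phase to the SMD (solvation model based on density) continuum model of toluene at B3LYP-D3(BJ)/def2-SVP, in electronic energy, raises the barrier, counted from the reactant at its lowest located minimum, by 1.8 kcal/mol.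

Where does the closure lead, once the ring stands?

The step has a reaction energy of -29.0 kcal/mol in electronic energy between the minima at the two ends of the path at ωB97M-V/def2-TZVP//B3LYP-D3(BJ)/def2-SVP in the gas phase. The closure has a reaction energy of -22.9 kcal/mol in electronic energy between the minima at the two ends of the path at B3LYP-D3(BJ)/def2-SVP in the gas phase.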